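`O=C1CC[N+:4](=[CH2:3])[N-:9]1.C[CH:2]=[CH2:5]>>C[C@@H:2]1[N:9]2C(=O)CC[N:4]2[CH2:3][CH2:5]1`

`O=C1CC[N+:4](=[CH2:3])[N-:9]1.CC(=O)N[CH:2]=[CH2:5]>>CC(=O)N[C@H:2]1[N:9]2C(=O)CC[N:4]2[CH2:3][CH2:5]1`

Read from left to right, both reactions drawn here are of one class: each is a 1,3-dipolar cycloaddition of an azomethine imine to an alkene.

What stays the same in the methyl member and the acetamido member is the azomethine imine, a five-membered ring of two adjacent nitrogens, two methylene carbons and a carbonyl carbon. N4 carries a positive formal charge and a double bond to the exocyclic methylene carbon C3. N9, bonded to the carbonyl carbon, carries a negative formal charge. The alkene partner also shares one skeleton in both reactions: the terminal methylene carbon C5 is double-bonded to C2, and C2 bears one hydrogen and one substituent.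

In both reactions two bonds form: C3-C5 joins the methylene end of the dipole to the methylene end of the alkene, and N9-C2 joins the negatively charged nitrogen to the substituted alkene carbon. No bond breaks as drawn; C3-N4 drops to a single bond, and C5-C2 drops to a single bond.

The one group that is changed is the substituent on C2: a methyl group in the methyl member, and in the acetamido member an acetamido group, attached through its nitrogen. C2 gains a bond, so the changed group sits directly on a reacting atom.

The product of each member is a bicycle of two five-membered rings sharing one nitrogen-nitrogen bond. Its new ring holds N4, C3, C5, C2 and N9, and the substituent remains on C2.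

The zero of both barriers is the separated molecules; no structure is optimised anew for either level: the geometries are those of B3LYP-D3(BJ)/def2-SVP; the barriers are given in electronic energy, in the gas phase; at 1.0 kcal/mol or less a gap counts as too close to call.

At M06-2X/def2-TZVP one finds a barrier of 9.0 kcal/mol for the methyl member and of 7.3 kcal/mol for the acetamido member: the two lie 1.7 kcal/mol apart, and the acetamido member has the lower barrier.

The methyl member's barrier stands at 8.3 kcal/mol and the acetamido member's at 6.1 kcal/mol at ωB97M-V/def2-TZVP, a gap of 2.2 kcal/mol with the acetamido member as the lower.

The change from M06-2X/def2-TZVP to ωB97M-V/def2-TZVP moves the methyl member's barrier by -0.7 kcal/mol and the acetamido member's by -1.2 kcal/mol; the gap, the acetamido member's barrier less the methyl member's, goes from -1.7 kcal/mol to -2.2 kcal/mol: a move of 0.5 kcal/mol.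

Across 242 counted pairs of 267 reactions in this class, a barrier's move has a median size of 0.7 kcal/mol, a gap's move one of 0.2 kcal/mol, and eight of ten gaps move by no more than 0.4 kcal/mol; where the gap is called at M06-2X/def2-TZVP, in 189 pairs, the order holds at ωB97M-V/def2-TZVP in 182, turns in none and is too close to call in 7; this pair is one of those counted.

If a further pair of this class is in question, the gap at M06-2X/def2-TZVP carries over to ωB97M-V/def2-TZVP as it is, within 0.4 kcal/mol in eight cases of ten; the barriers themselves move at least twice as far: 0.7 kcal/mol in the median against 0.2 kcal/mol; these numbers are on the change of level alone, not on how true either level is.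

Here the gap moves by 0.5 kcal/mol, which is beyond the allowance of 0.4 kcal/mol; and the order stands: the lower barrier is the acetamido member's at M06-2X/def2-TZVP and at ωB97M-V/def2-TZVP.

How often such an estimate holds was counted on some computed cases of the class; for further cases it may hold less often.

Each member's transition state is the exo one; the endo paths are not compared here.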